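`CN1[CH2:3][CH:2]=[CH:8][CH2:9]1>>Cn1[cH:3][cH:2][cH:8][cH:9]1.[H][H]`

`COc1ccc([C:8]2=[CH:2][CH2:3]N(C)[CH2:9]2)cc1>>COc1ccc(-[c:8]2[cH:2][cH:3]n(C)[cH:9]2)cc1.[H][H]`

The two reactions shown share their class: either one, taken from left to right as drawn, is a loss of dihydrogen from a five-membered ring (a 1,4-elimination across the ring).

The single change between the two structures is the group on C8: a hydrogen atom in the hydrogen member, a 4-methoxyphenyl group in the 4-methoxyphenyl member. On the left-hand side of each reaction stands one molecule, a five-membered ring of a nitrogen atom and the four carbons C3, C2, C8 and C9, with a double bond between C2 and C8. C3 and C9 are the two ring carbons bound to nitrogen; C3 carries H3 and C9 carries H9. On the right-hand side stand two molecules: the ring, now with two double bonds and stripped of H3 and H9, and dihydrogen. The new bond on the right-hand side is H3-H9, which forms between the two hydrogens. H3-C3 and C9-H9 break. In the ring, C3-C2 rises to a double bond, C8-C9 rises to a double bond, and C2-C8 drops to a single bond. On both sides the 4-methoxyphenyl group is bound to C8. C8 is itself an atom of the ring bonds C2-C8 and C8-C9; it stands next to C9, which gives up H9, and two bonds from C3, which gives up H3.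

A difference of 1.0 kcal/mol or less is too close to call; above that, the lower reaction energy is the more negative or less positive one; the four reaction energies are computed at B3LYP-D3(BJ)/def2-SVP for the gas phase; for both members the reaction energy is taken between the separate, relaxed molecules of the two sides, right-hand side less left-hand side; structures are not part of the comparison: reactants and products are those of B3LYP-D3(BJ)/def2-SVP, and so are the harmonic frequencies; in the zero-point-corrected energy each molecule's electronic energy is raised by the zero-point energy of its harmonic vibrations. The reaction energies in electronic energy are 3.6 kcal/mol (the hydrogen member) and 5.6 kcal/mol (the 4-methoxyphenyl member); the two differ by 2.0 kcal/mol, with the hydrogen member the lower. In the zero-point-corrected energy the reaction energy of the hydrogen member is -4.0 kcal/mol and that of the 4-methoxyphenyl member -2.2 kcal/mol, so that the hydrogen member lies 1.8 kcal/mol lower. The difference, the 4-methoxyphenyl member's reaction energy less the hydrogen member's, is what a formal exchange would cost or give: the 4-methoxyphenyl member's reaction forwards together with the hydrogen member's backwards. The hydrogen member's reaction energy shifts by -7.6 kcal/mol between electronic energy and the zero-point-corrected energy; the 4-methoxyphenyl member's shifts by -7.8 kcal/mol: the difference goes from +2.0 kcal/mol to +1.8 kcal/mol, a change of 0.2 kcal/mol. For this class the count runs over 213 pairs, which draw on 178 reactions: this change of the kind of energy shifts a reaction energy by 7.7 kcal/mol and the difference within a pair by 0.1 kcal/mol, median sizes; in eight pairs out of ten the difference changes by at most 0.1 kcal/mol; of 88 pairs with a lower member in electronic energy, that member is still the lower in the zero-point-corrected energy in 80, the other one in none, and the call is too close in 8; this pair was itself counted. For one more pair from the class, the difference in the zero-point-corrected energy can be put equal to the one in electronic energy, a rule that is off by 0.1 kcal/mol or less eight times out of ten; of the 88 ranked pairs the ranking survives in 80; for a single reaction energy the median shift is 7.7 kcal/mol, two times the difference's 0.1 kcal/mol or more; the accuracy of the harmonic treatment is not what these counts test. For this pair the rule is off by 0.2 kcal/mol, a miss outside the 0.1 kcal/mol that covers eight pairs in ten; the ranking is the same both times: the hydrogen member lies lower in electronic energy and in the zero-point-corrected energy.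

How often such an estimate holds was counted on some computed cases of the class; for further cases it may hold less often.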